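`CCC[C:3]#[N+:8][S-:5].C1CC1[CH:6]=[CH2:2]`

Study notes, starting from the groups. A propyl chain sits on C3 of the nitrile sulfide; on the alkene, a cyclopropyl ring sits on C6, and C2 is a bare methylene end: `CCC[C:3]#[N+:8][S-:5].C1CC1[CH:6]=[CH2:2]>>CCC[C:3]1=[N:8][S:5][C@@H:6](C2CC2)[CH2:2]1`. The step drawn here, read from left to right, is a 1,3-dipolar cycloaddition of a nitrile sulfide to an alkene. The reactant side has two molecules. The nitrile sulfide is an open chain: C3 is triple-bonded to N8, N8 carries a formal plus charge, and the terminal S5 carries a formal minus charge. The alkene is vinylcyclopropane, with a C2-C6 double bond; C6 has one hydrogen and C2 has two. The product side is one molecule, a five-membered ring of C3, N8, S5, C6 and C2, with no formal charges. Two bonds form: C3-C2 joins the propyl-bearing carbon to the methylene end, and S5-C6 joins the sulfur to the cyclopropyl-bearing carbon. C2-C6 drops to a single bond. C3-N8 is drawn triple in the reactant and double in the product. C6 is a stereocentre in the product, drawn with one defined configuration. The energies are electronic, in the gas phase; reaction energies are differences between the separate, relaxed molecules of the two sides; the two levels differ in how the energy is computed, not in the structures: the geometries are those of B3LYP-D3(BJ)/def2-SVP. From M06-2X/def2-TZVP to ωB97M-V/def2-TZVP this step's reaction energy goes from -44.2 kcal/mol to -50.3 kcal/mol; the shift is -6.1 kcal/mol. In this class, with 792 steps counted, shifts run from -6.6 kcal/mol to -5.3 kcal/mol in eight cases of ten, with a median of -6.0 kcal/mol; among those counted, this step lies inside that span. With a further step of this class in hand, take 6.0 kcal/mol off its reaction energy at M06-2X/def2-TZVP to estimate the one at ωB97M-V/def2-TZVP; 0.7 kcal/mol is the margin, that span's farthest reach from its median; it is the shift's spread that the margin measures: how near either level comes to the true value is another matter. Worked on this step, -44.2 kcal/mol less 6.0 kcal/mol makes -50.2 kcal/mol, against -50.3 kcal/mol at ωB97M-V/def2-TZVP, a gap of 0.1 kcal/mol, inside the margin.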